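`C[CH:8]=[C:1]=O.Fc1cc(F)cc([CH:6]=[O:7])c1>>C[C@H:8]1[C:1](=O)[O:7][C@@H:6]1c1cc(F)cc(F)c1`

`C[CH:8]=[C:1]=O.C1COC([CH:6]=[O:7])O1>>C[C@H:8]1[C:1](=O)[O:7][C@@H:6]1C1OCCO1`

The pair shown is made of two reactions of a single class: from left to right as drawn, a [2+2] cycloaddition of a ketene with a carbonyl compound to a beta-lactone each time.

The single change between the two reactions is the group on C6. In the 3,5-difluorophenyl member that group is a benzene ring bearing two fluorines, bonded to C6 through the ring carbon meta to both. In the 1,3-dioxolan-2-yl member it is a saturated ring with two oxygens, bonded to C6 through the carbon that stands between those oxygens. That saturated ring has five atoms. Each left-hand side holds two separate molecules: a ketene, with a methyl group on C8, C8 doubly bonded to C1 and C1 doubly bonded to its oxygen; and a carbonyl compound, with C6 doubly bonded to O7. Each right-hand side holds one molecule, a beta-lactone. The lactone ring has four atoms. Around it run C8, C1, O7 and C6. Two bonds form in both members, C8-C6 and C1-O7. C8-C1 drops to a single bond, and C6-O7 drops to a single bond. On the left-hand side the varied group sits directly on C6, the carbonyl carbon. On the right-hand side it sits directly on C6 again, now a ring carbon and one end of the new C8-C6 bond.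

Reactants and products keep their gas-phase structures, and the solvent model is applied to these in a single-point calculation; for both members the reaction energy is taken between the separate, relaxed molecules of the two sides, right-hand side less left-hand side; a difference of 1.0 kcal/mol or less is too close to call; above that, the lower reaction energy is the more negative or less positive one; the level B3LYP-D3(BJ)/def2-SVP and electronic energy are common to the four reaction energies.

For the reaction energy in the gas phase the calculation returns -30.4 kcal/mol for the 3,5-difluorophenyl member and -40.3 kcal/mol for the 1,3-dioxolan-2-yl member, so that the 1,3-dioxolan-2-yl member lies 9.9 kcal/mol lower.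

In a conductor-like polarizable continuum model of toluene, -30.9 kcal/mol is computed as the reaction energy of the 3,5-difluorophenyl member, -40.1 kcal/mol as that of the 1,3-dioxolan-2-yl member; the two differ by 9.2 kcal/mol, with the 1,3-dioxolan-2-yl member the lower.

The 1,3-dioxolan-2-yl member's reaction energy less the 3,5-difluorophenyl member's equals the energy of an exchange on paper, in which the 1,3-dioxolan-2-yl member's reaction runs forwards and the 3,5-difluorophenyl member's backwards.

On going from the gas phase to the conductor-like model of toluene the reaction energy of the 3,5-difluorophenyl member shifts by -0.5 kcal/mol, the one of the 1,3-dioxolan-2-yl member by +0.2 kcal/mol; that takes the difference from -9.9 kcal/mol to -9.2 kcal/mol: a change of 0.7 kcal/mol.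

Within the class (461 counted pairs from 357 reactions), signs aside, the median is 0.2 kcal/mol for a reaction energy's shift and 0.2 kcal/mol for a difference's change, and 0.4 kcal/mol bounds the change in eight pairs out of ten; a lower member is named in the gas phase in 393 pairs; in the conductor-like model of toluene that member stays lower in 387, gives way in none, and the call is too close in 6; that count includes this pair.

If a further pair from the class is to be judged, carry the difference in the gas phase over unchanged; eight times out of ten the difference in the conductor-like model of toluene lies within 0.4 kcal/mol of that; the lower member stays the lower in 387 of 393 pairs that can be ranked; in this class one reaction energy alone shifts no more than a difference changes: 0.2 kcal/mol against 0.2 kcal/mol in the median; agreement between the two settings is counted; the accuracy of the continuum model is a separate matter.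

This pair's own difference changes by 0.7 kcal/mol between the two settings, outside the rule's 0.4 kcal/mol; the 1,3-dioxolan-2-yl member stays the lower member, in the gas phase and in the conductor-like model of toluene.

How often such an estimate holds was counted on some computed cases of the class; for further cases it may hold less often.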